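Student: What happens in the step between `CO[c:4]1[cH:6][cH:3]o[cH:7]1` and `[CH2:9]=[CH:1]C=O`, and how high is its barrier when the level of theory is changed?

Tutor: Begin with the bonds. C3-C1 forms and C7-C9 forms; these are the two new bonds that join the two molecules. Read the labelled structures, `CO[c:4]1[cH:6][cH:3]o[cH:7]1` and `O=C[CH:1]=[CH2:9]`, against the product `CO[C:4]1=[CH:6][C@H:3]2O[C@@H:7]1[CH2:9][C@@H:1]2C=O`. C3 and C7 are the two ring carbons next to the ring oxygen. C4, which carries the methoxy group, and C6 lie between them. C1 and C9 are the two alkene carbons of the aldehyde, and C1 bears the formyl group. As the new bonds close, C3-C6 drops to a single bond, C4-C7 drops to a single bond, and C1-C9 drops to a single bond, while C6-C4 rises to a double bond. At the saddle point the reacting atoms form a ring of six atoms, the approach is exo, and the aldehyde partner is s-cis.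

The saddle point and the minima on both sides were optimised at B3LYP-D3(BJ)/def2-SVP in the gas phase. Every other level is a single point on those geometries. Before any energy, the convention: barriers are counted from the separated molecules; unless something else is named they are given in electronic energy, in the gas phase, at B3LYP-D3(BJ)/def2-SVP.

How high is the climb at the geometry's own level? The calculation finds a 10.6 kcal/mol barrier in electronic energy above the separated molecules at B3LYP-D3(BJ)/def2-SVP in the gas phase. What does the step give back there? The answer is a reaction energy of -13.9 kcal/mol in electronic energy between the separate, relaxed molecules of the two sides at B3LYP-D3(BJ)/def2-SVP in the gas phase.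

Now keep the same functional name and take the other basis set. What comes out for the barrier? This single point yields a 13.9 kcal/mol barrier in electronic energy above the separated molecules at B3LYP-D3(BJ)/def2-TZVP//B3LYP-D3(BJ)/def2-SVP in the gas phase. As for the shift, going from B3LYP-D3(BJ)/def2-SVP to B3LYP-D3(BJ)/def2-TZVP//B3LYP-D3(BJ)/def2-SVP, in electronic energy in the gas phase, raises the barrier, counted from the separated molecules, by 3.2 kcal/mol. For the two sides of the step, the same level has a reaction energy of -9.6 kcal/mol in electronic energy between the separate, relaxed molecules of the two sides at B3LYP-D3(BJ)/def2-TZVP//B3LYP-D3(BJ)/def2-SVP in the gas phase.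

What remains is the third level. For the barrier it returns a 9.6 kcal/mol barrier in electronic energy above the separated molecules at PBE0-D3(BJ)/def2-TZVP//B3LYP-D3(BJ)/def2-SVP in the gas phase. The computed balance of the step there is a reaction energy of -20.5 kcal/mol in electronic energy between the separate, relaxed molecules of the two sides at PBE0-D3(BJ)/def2-TZVP//B3LYP-D3(BJ)/def2-SVP in the gas phase.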